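`CC[C:6](=O)[O:3]/[C:1](C)=[N:9]/C1CC1`

C6 is the carbonyl carbon of a propanoyl group, and its single bond to O3 ties that group to C1. C1 carries a methyl group and stands double-bonded to N9, and N9 carries a cyclopropyl ring. The atoms C6, O3, C1 and N9 thus form a chain of four in the reactant. The step as drawn is `CC[C:6](=O)[O:3]/[C:1](C)=[N:9]/C1CC1>>CC[C:6](=O)[N:9](C1CC1)[C:1](C)=[O:3]`. As drawn, from left to right, this step is a Mumm rearrangement. Reading the two sides against each other, N9-C6 forms and O3-C6 breaks. C1-O3 rises to a double bond, and C1-N9 drops to a single bond. The product carries the propanoyl group and an acetyl group on N9, with the cyclopropyl ring still in place.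

The saddle point and the minima on both sides were optimised at B3LYP-D3(BJ)/def2-SVP in the gas phase, and each other level named below is a single point on those structures. How high is the barrier for this step? How far does that number differ from level to level? What reaction energy stands at the end of the path?

What follows is electronic energy at B3LYP-D3(BJ)/def2-SVP in the gas phase, with each barrier counted from the reactant at its lowest located minimum, wherever nothing else is named. Two other levels stand beside the geometry's own, and the shifts come ahead of the barriers themselves. Set against B3LYP-D3(BJ)/def2-SVP, B3LYP/6-31G(d)//B3LYP-D3(BJ)/def2-SVP raises the barrier, counted from the reactant at its lowest located minimum, by 1.5 kcal/mol; both barriers are in electronic energy in the gas phase. Turning to the second single-point level, set against B3LYP-D3(BJ)/def2-SVP, ωB97X-D/def2-TZVP//B3LYP-D3(BJ)/def2-SVP moves the barrier, counted from the reactant at its lowest located minimum, by 0.5 kcal/mol: the two values count as about the same; both barriers are in electronic energy in the gas phase. With the shifts stated, the barriers themselves come next. Keeping the structures of the saddle point and of the minima on both sides as B3LYP-D3(BJ)/def2-SVP gave them, the barrier in electronic energy above the reactant at its lowest located minimum in the gas phase is 19.6 kcal/mol at B3LYP-D3(BJ)/def2-SVP, 21.1 kcal/mol at B3LYP/6-31G(d) and 20.1 kcal/mol at ωB97X-D/def2-TZVP.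

Now the two ends of the path, reactant and product. The step has a -14.5 kcal/mol reaction energy at B3LYP-D3(BJ)/def2-SVP in the gas phase, in electronic energy, between the reactant and the product, each at its lowest located minimum. Next comes a -10.0 kcal/mol reaction energy at B3LYP/6-31G(d)//B3LYP-D3(BJ)/def2-SVP in the gas phase, in electronic energy, between the reactant and the product, each at its lowest located minimum. Then comes a -13.5 kcal/mol reaction energy at ωB97X-D/def2-TZVP//B3LYP-D3(BJ)/def2-SVP in the gas phase, in electronic energy, between the reactant and the product, each at its lowest located minimum.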